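`N#[C:1][O:7][CH:3]1N[N:2]1N`

Let us begin with the bonds, class: in step 1 N2-C1 forms and N2-C3 and C1-O7 break. What does that leave behind? To see it you need the reactant in front of you: `N#COC1NN1N`, and with labels `N#[C:1][O:7][CH:3]1[NH:9][N:2]1N`. Read it with me. C3, N9 and N2 make a three-membered ring. C3 carries a hydrogen and the oxygen O7, and O7 carries the cyano carbon C1. N2 carries an amino group outside the ring, and N9 carries a hydrogen.

Now set the product beside it: `N#CN(N)NC=O`, with labels `N#[C:1][N:2](N)[NH:9][CH:3]=[O:7]`. The ring has opened to a chain. N2 holds three neighbours: the cyano carbon C1, its amino group and N9. N9 holds its hydrogen and C3. And C3? It has its hydrogen and O7, and C3-O7 rises to a double bond, so what hangs on N9 is a formyl group. Check the hydrogens too: C3 has one, N9 has one and the amino group has two, on both sides of this step. The triple bond of the cyano group is drawn alike on both sides. What has changed its place is the cyano group as a whole: on oxygen in the reactant, on nitrogen in the product.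

What does the saddle point between these two pictures look like? The reacting atoms C1, O7, C3 and N2 form a ring of four atoms. A word on the measures that you are about to read: charges are IAO charges and bond orders are Wiberg bond orders in the IAO basis, at B3LYP-D3(BJ)/def2-SVP on the data set's geometries. The optimised geometry has lengths of 1.47 Å for N2-C3 and 1.63 Å for C1-O7 and 1.58 Å for N2-C1 at the saddle point of step 1. Which bond order belongs to each of the three? You read a bond order of 0.83 for N2-C3, a bond order of 0.61 for C1-O7 and a bond order of 0.70 for N2-C1. Beside these three stands a bond order of 1.11 for C3-O7.

Before we turn to the next step, a word on the labels. The labels are carried from one step into the next, so that an atom has one label throughout. Where a molecule has several like atoms, which of them gets the label is our convention, no finding.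

Now the second step: in step 2 C3-C1 forms and N2-C1 and N9-C3 break. Take the open chain and read what that does to it. C1, the cyano carbon that sits on N2 in this step's reactant, is bonded to C3 in the product. C3 in turn gives up N9. The formyl carbon and the cyano carbon are then in one molecule, `N#CC=O`, with labels `N#[C:1][CH:3]=[O:7]`: a formyl group bonded directly to a cyano group. What is left of the nitrogen chain? N9, N2 and the amino group, as `[H]/N=N\N`, with labels `[H]/[N:9]=[N:2]\N`. N9 has its hydrogen, N2 has the amino group, and N2-N9 rises to a double bond. One molecule has become two.

The saddle point of this step has a ring of four reacting atoms as well: C1, N2, N9 and C3. The computed geometry shows lengths of 2.03 Å for C3-C1 and 2.13 Å for N2-C1 and 1.53 Å for N9-C3 at the saddle point of step 2. How far has each bond changed in that one picture? The bond orders come out as a bond order of 0.39 for C3-C1, a bond order of 0.30 for N2-C1 and a bond order of 0.83 for N9-C3. Between the two nitrogens there is a bond order of 1.11 for N2-N9.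

With both steps told, you can take stock of the whole. From the first structure to the last, by the labels: C3-C1 is there at the end and was not at the start; N2-C3, C1-O7 and N9-C3 were there at the start and are not at the end; N2-C1 forms and breaks again on the way.

So much for the drawings. How high does each saddle point stand, and which of the two barriers is the larger? For that you need energies, and you need to know what kind they are.

What is given here are electronic energies, without zero-point or thermal corrections, at B3LYP-D3/TZVP in the gas phase, and a barrier counts from the side before its step, each molecule optimised on its own. Energies: the RGD1 data set's own, at B3LYP-D3/TZVP; bond orders and charges: ours, at B3LYP-D3(BJ)/def2-SVP on its geometries; the set tied each saddle point to its reaction by a trained classifier and reports no path followed from any of them at a DFT level. The data set lists step 1 in the opposite direction: there the side told here as the reactant is listed as the product, and the barrier told here is counted from the data set's own energies of the saddle point and of that side.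

The numbers do not say that a molecule would take this road: the data set holds each step as an entry of its own, and the joining is ours: one entry's product is the next entry's reactant, and its energies in the two entries agree within 0.05 kcal/mol. Step by step, in kcal/mol from the starting molecule, a minus sign for below: barrier 46.1, saddle point 46.1, product -42.5; barrier 69.3, saddle point 26.8, products -21.5.

On the two barriers the calculation says this much: step 2 has the largest barrier, 69.3 kcal/mol, which is also the largest rise to any later saddle point: judged by electronic energy, it is the slowest step of this chain. Keep two things apart here: the slowest step of this chain is not its highest point: step 2 has the largest barrier, and the highest point is the saddle point of step 1. Where does the second saddle point stand? The saddle point of step 2 lies 26.8 kcal/mol above the starting molecule: the product of step 1 lies 42.5 kcal/mol below the starting molecule, and step 2's barrier of 69.3 kcal/mol comes on top of that. As computed, the highest point of this chain is the saddle point of step 1, 46.1 kcal/mol above the starting molecule. And for the last side: this chain ends 21.5 kcal/mol below the starting molecule.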